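`CC(C)(C)O[C@H:1]([CH2:3][CH:6]=[CH2:9])[CH:5]=[CH2:4]`

One bond has to be made and one has to be broken: C9-C4 forms and C3-C1 breaks. The starting ether is `CC(C)(C)O[C@H:1]([CH2:3][CH:6]=[CH2:9])[CH:5]=[CH2:4]`. In it C1 carries the tert-butoxy oxygen, the vinyl group made of C5 and C4, and the allyl chain that runs through C3 and C6 to C9. The two terminal methylene carbons, C4 and C9, are the atoms that become joined. The bond that is given up lies between the oxygen-bearing carbon and the allylic methylene carbon. The double bonds move along with this. C6-C3 rises to a double bond and C1-C5 rises to a double bond. C9-C6 drops to a single bond and C5-C4 drops to a single bond. The result is the enol ether `CC(C)(C)O/[CH:1]=[CH:5]/[CH2:4][CH2:9][CH:6]=[CH2:3]`, in which the oxygen stands on a carbon of the new double bond. At the transition state the reacting atoms C1, C5, C4, C9, C6 and C3 form a ring of six atoms, and the optimised saddle point has the boat shape. How high does this saddle point lie above the ether? And which number is meant, when one and the same set of structures is evaluated in several ways? A convention comes before any value: energies are given in electronic energy at ωB97M-V/def2-TZVP//B3LYP-D3(BJ)/def2-SVP in the gas phase, unless something else is named, and a barrier is counted from the reactant at its lowest located minimum. By that convention the calculation gives a barrier of 46.3 kcal/mol in electronic energy above the reactant at its lowest located minimum at ωB97M-V/def2-TZVP//B3LYP-D3(BJ)/def2-SVP in the gas phase. What do the other levels give for the same structures? Side by side, keeping the structures of the saddle point and of the minima on both sides as B3LYP-D3(BJ)/def2-SVP gave them, the barrier in electronic energy above the reactant at its lowest located minimum in the gas phase is 37.9 kcal/mol at B3LYP-D3(BJ)/def2-SVP, 36.9 kcal/mol at B3LYP-D3(BJ)/def2-TZVP, 46.1 kcal/mol at ωB97X-D/6-311+G(d,p), 45.6 kcal/mol at ωB97X-D/def2-TZVP and 46.3 kcal/mol at ωB97M-V/def2-TZVP. How far does each change of method move the value? For one of them, in electronic energy in the gas phase, the change from B3LYP-D3(BJ)/def2-SVP to B3LYP-D3(BJ)/def2-TZVP//B3LYP-D3(BJ)/def2-SVP moves the barrier, counted from the reactant at its lowest located minimum, by 0.9 kcal/mol, which counts as about the same. For the next, in electronic energy in the gas phase, the change from B3LYP-D3(BJ)/def2-SVP to ωB97X-D/6-311+G(d,p)//B3LYP-D3(BJ)/def2-SVP raises the barrier, counted from the reactant at its lowest located minimum, by 8.3 kcal/mol. For the remaining one, in electronic energy in the gas phase, the change from B3LYP-D3(BJ)/def2-SVP to ωB97X-D/def2-TZVP//B3LYP-D3(BJ)/def2-SVP raises the barrier, counted from the reactant at its lowest located minimum, by 7.7 kcal/mol.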